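Start with the ring in `CC1=[N:9][CH2:4][CH2:7]NC1>>CC(CN[CH3:7])=[N+:9]=[CH-:4]`. It has six members and holds two nitrogens: N9, which carries no hydrogen, and an amine nitrogen with one hydrogen on it. Going round from N9, the ring runs through C4, C7, the amine nitrogen and another methylene group to a carbon that bears a methyl group and is double-bonded to N9. C4 sits next to N9 and is a methylene group, with H4 as one of its two hydrogens. C7 is also a methylene group, bonded to C4 on one side and to the amine nitrogen on the other. What changes in this step is this: a carbon-hydrogen bond forms, a carbon-carbon bond breaks, a carbon-hydrogen bond breaks and a carbon-nitrogen single bond becomes a double bond; the class of this step holds steps that start from one molecule, taken from two public data sets and computed anew, that share one pattern of such changes with it. Of a structure only the changing bonds, and which of them have an atom in common, decide on membership; 10 non-hydrogen atoms is the largest member's size. In this step H4 moves from C4 to C7: the C4-H4 bond breaks and the C7-H4 bond forms. The C7-C4 bond breaks in the same step, and this opens the ring. C4-N9 rises to a double bond. What is new in `[CH-:4]=[N+:9]=C(C)CN[CH3:7]` is an open chain with a methyl group, C7, on the amine nitrogen. C4 is now a terminal carbon with one hydrogen and a formal negative charge, and N9 has a formal positive charge and two double bonds, one of them to C4. Both barriers are electronic energies in the gas phase, counted from the minimum at the reactant end of the path, on geometries from B3LYP-D3(BJ)/def2-SVP. The barrier of this step: 76.0 kcal/mol at B3LYP-D3(BJ)/def2-SVP; 86.5 kcal/mol at ωB97M-V/def2-TZVP; the move, +10.5 kcal/mol. Of its class 94 steps are computed alike: for them that move has a median of +5.3 kcal/mol, and eight of ten lie between +0.8 kcal/mol and +9.3 kcal/mol: this step lies over the upper end of that span. Take the barrier at B3LYP-D3(BJ)/def2-SVP of a next step computed alike and add the median of its class; the barrier at ωB97M-V/def2-TZVP should lie within 4.5 kcal/mol of that: it held in eight of ten or more of these steps. This step's own two misses: 10.5 kcal/mol with nothing added, 5.2 kcal/mol with the median added (81.3 kcal/mol against 86.5 kcal/mol); the second is outside the allowance. This step is itself among the 94 steps counted.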